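This case begins at the reactant end of the path, with two separate molecules and every drawn bond in place. The labelled reaction is `N=[C:6](N)[NH2:2].C/[N:3]=[CH:8]\C>>[H]/N=[C:6](\N)[CH:8](C)[N:3](C)[NH2:2]`. The left-hand molecule, `N=[C:6](N)[NH2:2]`, has one carbon, C6, joined to three nitrogens, one by a double bond and two by single bonds; N2 is one of the singly bonded pair. The right-hand molecule, `C/[N:3]=[CH:8]\C`, has a double bond between C8 and N3. C8 carries a methyl group and a hydrogen, and N3 carries a methyl group.

On the right of the arrow the two molecules have become one, with all their atoms kept. C6 is bonded to C8 and holds its other two nitrogens, while N2 is bonded to N3, which also holds C8 and its methyl group. Read as bond changes, this makes four items. Two bonds form, C8-C6 and N3-N2. One bond breaks, C6-N2. C8-N3 drops to a single bond. N2 thus passes from C6 to N3, and C6 takes up C8 in its place. In the calculation, the reacting atoms form a ring of four atoms at the transition state: C6, N2, N3 and C8.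

The drawn structures leave open how these changes are spaced along the path, and each matter is taken up where the path reaches it. Two conventions apply from here on. The bond orders are of Wiberg's kind, in the IAO basis. Unless something else is named, an energy here is an electronic energy at B3LYP-D3(BJ)/def2-SVP in the gas phase, and a barrier is counted from the complex of the two partners.

Attention goes to C8 and C6, and to N3 and N2, the pairs of atoms that the new bonds must join, with C6 and N2 still bonded. 26% into the stretch of the path in which the bonds change, the electronic energy at B3LYP-D3(BJ)/def2-SVP in the gas phase stands at 83.0 kcal/mol above the complex of the two partners; C8-C6 is 1.85 Å long (bond order 0.46), N3-N2 is 2.07 Å long (0.25), C6-N2 is 1.48 Å long (0.92).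

Where along this stretch does the transition state lie? The transition state lies at 39% of the stretch of the path in which the bonds change. How far have the bond changes come at that saddle point? Judged by how far the bond changes have come at the transition state, 49% on average (under 40% early, over 60% late), the transition state is central; the per cent of the stretch says where it lies on the way, which is another measure. In the calculation, this saddle point carries a barrier of 88.2 kcal/mol in electronic energy above the complex of the two partners at B3LYP-D3(BJ)/def2-SVP in the gas phase. On the same geometry, a second level gives a barrier of 92.1 kcal/mol in electronic energy above the complex of the two partners at ωB97M-V/def2-TZVP//B3LYP-D3(BJ)/def2-SVP in the gas phase.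

Does C6-N2 change together with the two new bonds, or one after the other? Along the path C8-C6 changes before C6-N2, and along the path N3-N2 changes before C6-N2. The path runs in two stages through a single transition state, with no minimum between them.

Then the bond to watch is C6-N2, read beside C8-C6 and N3-N2. 100% into the stretch of the path in which the bonds change, the electronic energy at B3LYP-D3(BJ)/def2-SVP in the gas phase stands at 45.3 kcal/mol above the complex of the two partners; C8-C6 is 1.56 Å long (bond order 0.93), N3-N2 is 1.44 Å long (1.00), C6-N2 is 2.07 Å long (0.14).

The point at 100% of that stretch is not the path's end: its energy stands 30.5 kcal/mol above the minimum at the product end of the path. For the whole step, the calculation gives a reaction energy of 14.8 kcal/mol in electronic energy between the minima at the two ends of the path at B3LYP-D3(BJ)/def2-SVP in the gas phase.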